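We start where the forecaster started, with the two structures on the board: `Clc1cccc[c:7]1[CH-:5][O:8][CH2:4][CH:3]=[CH2:1]>>Clc1cccc[c:7]1[C@@H:5]([CH2:1][CH:3]=[CH2:4])[O-:8]`. The step drawn here, read from left to right, is a [2,3]-Wittig rearrangement. The forecaster reasoned that an alkoxide should be a far more stable home for the negative charge than a carbanion. It concluded that the step should be strongly exothermic and that its transition state should be early, close to the reactant.

Let us read the drawing with care. C5 carries the negative charge and is bound to O8 and to the ring carbon C7, with the chlorine on the neighbouring ring carbon. O8 is bound to C4, the near end of the allyl group, and C1 is the far end of that group. On the product side C1-C5 forms, C4-O8 breaks, C1-C3 drops to a single bond and C3-C4 rises to a double bond. The negative charge is drawn on O8 there.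

The forecaster reasoned that the ring should spread the charge at C5 and make a soft nucleophile. It expected the new C1-C5 bond to be long at the saddle point for that reason. The forecaster argued that the developing alkoxide should make the allyl part leave readily. It expected C4-O8 to be moderately stretched when the system commits. The forecaster judged that the chlorine should lower the nucleophilicity of the carbanion and add a little to the barrier. From all this it guessed a number for the free energy barrier.

Now we go to the calculation and stand at the saddle point, which has a single imaginary frequency of 441i cm-1. Take the forming bond: the optimised structure has C1-C5 at 2.83 Å at the transition state. The forecast of 2.35 Å for C1-C5 turned out 0.48 Å too short. The path takes the breaking bond from C4-O8 at 1.43 Å at the reactant end of the path to C4-O8 at 1.74 Å at the transition state. The forecast of 1.85 Å for C4-O8 turned out 0.11 Å too long, which counts as a hit.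

How far have the two bonds come? By bond order is meant the Wiberg bond order in the IAO basis, by charge the IAO charge, at B3LYP-D3(BJ)/def2-SVP. The saddle point carries a bond order of 0.12 for C1-C5 at the transition state and a bond order of 0.61 for C4-O8. C1-C5 stands at 12% of its change in bond order, and C4-O8 stands at 37% of its change in bond order. The two forming and breaking bonds have made 25% of their change in bond order on average. The blind forecast that the transition state would be early holds: the transition state is early.

For the sequence, along the path C1-C5 lags behind C4-O8. The path runs in two stages through a single transition state, with no minimum between them. We look at the motion through the saddle: of the stretching of the two forming and breaking bonds in the imaginary mode, C4-O8 makes up 100%. Then the charges: we set a charge of -0.18 e on C5 at the reactant end of the path beside a charge of -0.06 e on C5 at the transition state. On the oxygen side we set a charge of -0.38 e on O8 at the reactant end of the path beside a charge of -0.42 e on O8 at the transition state.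

Now the energy, and for that we fix the ground we stand on: the setting, unless another is named: free energy (low modes after Grimme, 1 atm), ωB97M-V/def2-TZVP//B3LYP-D3(BJ)/def2-SVP, the gas phase, with a barrier measured from the minimum at the reactant end of the path. Over the whole step the calculation has a reaction energy that comes to -21.8 kcal/mol between the minima at the two ends of the path, in free energy (low modes after Grimme, 1 atm) at ωB97M-V/def2-TZVP//B3LYP-D3(BJ)/def2-SVP in the gas phase. For the climb we go through the levels one by one. With the saddle point and the minima on both sides kept as optimised at B3LYP-D3(BJ)/def2-SVP, the barrier in free energy (low modes after Grimme, 1 atm) above the minimum at the reactant end of the path in the gas phase comes to 4.2 kcal/mol at B3LYP-D3(BJ)/def2-SVP, 5.0 kcal/mol at B3LYP/6-31G(d), 9.2 kcal/mol at M06-2X/6-31G(d), 6.0 kcal/mol at PBE0-D3(BJ)/def2-SVP and 9.8 kcal/mol at ωB97M-V/def2-TZVP. The blind forecast of 14.0 kcal/mol for the barrier in free energy (low modes after Grimme, 1 atm) above the minimum at the reactant end of the path at ωB97M-V/def2-TZVP//B3LYP-D3(BJ)/def2-SVP in the gas phase turned out 4.2 kcal/mol too high.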